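`C/[CH:3]=[C:6](\C)[CH:5]=[CH2:8]`

Which bonds have to be made and broken among C3-C8, C6-C3, C6-C5 and C5-C8 in `C/[CH:3]=[C:6](\C)[CH:5]=[CH2:8]>>C[CH:3]1[CH2:8][CH:5]=[C:6]1C`, and what is the barrier of this step in two kinds of calculation? Sorted by what happens to the bonds, this step stands with steps that start from one molecule, from a public data set, recomputed alike, in which likewise a carbon-carbon bond forms, a carbon-carbon single bond becomes a double bond and two carbon-carbon double bonds become single bonds. The class takes in which changing bonds share an atom and leaves out all else in a structure; in size the members go up to 10 non-hydrogen atoms. The reactant is an open-chain conjugated diene. C8 is its methylene end, with two hydrogens, and C5 bears one hydrogen. C6 carries a methyl group and is double-bonded to C3, which carries a methyl group and one hydrogen. As drawn, the two methyl groups stand on the same side of the double bond between C6 and C3. The bond to be made is C3-C8, which joins the two ends of the diene. C6-C3 drops to a single bond, C5-C8 drops to a single bond, and C6-C5 rises to a double bond. No bond breaks outright in this step. The product is a cyclobutene, whose four-membered ring is closed by C3-C8. In it, C3 is a saturated ring carbon bearing a methyl group and one hydrogen, C8 is a ring methylene, and the ring double bond lies between C5, with its hydrogen, and C6, with its methyl group. Both barriers are electronic energies in the gas phase, counted from the minimum at the reactant end of the path, on geometries from B3LYP-D3(BJ)/def2-SVP. 40.9 kcal/mol at B3LYP-D3(BJ)/def2-SVP, 41.2 kcal/mol at ωB97M-V/def2-TZVP: this step's barrier moves by +0.3 kcal/mol between the two. Among the 388 steps of its class computed alike the median move is +1.2 kcal/mol; between -0.1 kcal/mol and +2.5 kcal/mol lie eight of ten: this step lies inside that span. The class's median move, +1.2 kcal/mol, is smaller than the allowance, so it is the allowance that counts; what carries over to a next step computed alike is the barrier at B3LYP-D3(BJ)/def2-SVP plus the class's median, with an allowance of 1.3 kcal/mol, as an estimate of the barrier at ωB97M-V/def2-TZVP: the sum lay that near in eight of ten or more of the steps counted. With nothing added this step's barriers at B3LYP-D3(BJ)/def2-SVP and at ωB97M-V/def2-TZVP lie 0.3 kcal/mol apart; adding the median gives 42.1 kcal/mol and leaves 0.9 kcal/mol: within the allowance; for this one step adding the median widens the miss. The 388 steps counted include this step.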